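Start with what sits around the reacting atoms in `CC(=O)NC=O`: the nitrogen carries one hydrogen and two carbonyl groups, a formyl group on one side and an acetyl group on the other. Write the step out and you have `O=C[NH:2][C:9](=O)[CH3:6]>>[CH4:6].O=C[N:2]=[C:9]=O`. The steps of one class all share one pattern of changing bonds between the same elements; in this step a carbon-hydrogen bond forms, a carbon-carbon bond breaks, a hydrogen-nitrogen bond breaks and a carbon-nitrogen single bond becomes a double bond; the members are steps that start from one molecule, taken from two public data sets and computed anew. For the class it counts which bonds change and which of them share an atom, nothing else in the molecule; no member has more than 9 non-hydrogen atoms. Now put the labels on what you see. The reactant is an imide, and N2 bears H2, the formyl group and C9. What does C9 bear? It is the carbonyl carbon of the acetyl group, so it holds a doubly bonded oxygen, N2 and the methyl carbon C6. Which atoms react? There are four of them: N2, H2, C9 and C6. In the reactant, H2 sits on N2 and C6 sits on C9. What changes between them? C6-C9 breaks, N2-H2 breaks, C6-H2 forms and C9-N2 rises to a double bond. At the saddle point these reacting atoms form a ring of four atoms. And what comes out? Two molecules: methane, in which C6 bears the former H2 beside its three original hydrogens, and formyl isocyanate, in which C9 bears two double bonds, one to N2 and one to its oxygen. In this class one molecule passes through the saddle point; its barriers here are measured from the minimum at the reactant end of the path, at B3LYP-D3(BJ)/def2-SVP, gas phase, on that level's own geometries and harmonic frequencies. At absolute zero the vibrations still hold energy, the zero-point energy; its change up to the saddle point corrects the electronic barrier. With zero-point energy the barrier of this step reads 81.4 kcal/mol, in electronic energy 87.2 kcal/mol: they differ by the correction, -5.8 kcal/mol. In the 163 steps counted for this class the median correction is -5.1 kcal/mol, four in five from -6.6 kcal/mol to -3.5 kcal/mol; this step's correction lies inside that range. The rule to carry over: electronic barrier less 5.1 kcal/mol gives the barrier with zero-point energy, within 1.6 kcal/mol for at least four in five counted steps. Checked on this step itself: 82.1 kcal/mol from the rule, 81.4 kcal/mol from the calculation, a distance of 0.7 kcal/mol, inside the margin.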